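Which bonds change when this ring gives off sulfur dioxide, and how high is the barrier? Start from the drawing: `CC(=O)OC[C:4]1=[CH:2][CH:8]=[CH:7][CH2:9][S:6](=O)(=O)[CH2:3]1>>CC(=O)OC[C:4](/[CH:2]=[CH:8]\[CH:7]=[CH2:9])=[CH2:3].O=[S:6]=O`. The step drawn here, read from left to right, is a cheletropic loss of sulfur dioxide from a 2,7-dihydrothiepine 1,1-dioxide to a hexa-1,3,5-triene whose middle double bond is cis along the chain. S6 is the sulfur of the seven-membered ring; it carries two oxo oxygens and is bonded to the methylene carbons C9 and C3. C3 stands next to C4, and C4 bears the one carbon substituent of the ring, an acetoxymethyl group, whose methylene is joined through oxygen to an acetyl group. C4 is doubly bonded to C2. C2 is singly bonded to C8, C8 is doubly bonded to C7, and C7 is singly bonded to C9. C2, C8 and C7 each bear one hydrogen. Two bonds break, C9-S6 and C3-S6, and S6 leaves with its two oxygens as sulfur dioxide. In the open chain that remains, C9 and C3 are methylene ends. C9-C7, C8-C2 and C4-C3 each rise to a double bond, while C7-C8 and C2-C4 each drop to a single bond. The geometries come from B3LYP-D3(BJ)/def2-SVP; the barriers, electronic energies in the gas phase, count from the reactant at its lowest located minimum. +2.6 kcal/mol: by so much this step's barrier moves from M06-2X/def2-TZVP, 36.4 kcal/mol, to ωB97M-V/def2-TZVP, 39.0 kcal/mol. Over 109 steps of the class, computed alike, that change has a median of +2.7 kcal/mol; its middle eight tenths run from +2.5 kcal/mol to +3.0 kcal/mol: this step lies inside that span. For a next step computed alike expect the barrier at ωB97M-V/def2-TZVP within 0.3 kcal/mol of its barrier at M06-2X/def2-TZVP plus the class's median: eight of ten or more of the counted steps lay inside. This step's own barriers, 36.4 kcal/mol at M06-2X/def2-TZVP and 39.0 kcal/mol at ωB97M-V/def2-TZVP, differ by 2.6 kcal/mol; the class's median added gives a sum of 39.1 kcal/mol, 0.1 kcal/mol away: within the allowance. This step is itself among the 109 steps counted.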